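The ring of atoms in which the bonds change has six members at the saddle point of `N#C[C:4]([CH:1]=[CH2:3])=[CH2:2].O=C[CH:9]=[CH2:8]>>N#C[C:4]1=[CH:1][CH2:3][C@H:9](C=O)[CH2:8][CH2:2]1`. As drawn, from left to right, this step is a Diels-Alder reaction.

What are the two molecules? The diene `[CH2:3]=[CH:1][C:4](=[CH2:2])C#N` has two carbon-carbon double bonds, C3-C1 and C4-C2, joined by the single bond C1-C4. C2 and C3 are its methylene ends, C1 carries a hydrogen, and C4 carries the cyano group. The dienophile `[CH2:8]=[CH:9]C=O` has one carbon-carbon double bond, C9-C8. C8 is a methylene end, and C9 carries a hydrogen and the formyl group.

Which bonds are new? Two bonds form. C3-C9 forms between a methylene end of the diene and the carbon with the formyl group, and C2-C8 forms between two methylene ends.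

What happens to the double bonds? C3-C1, C4-C2 and C9-C8 each drop to a single bond. C1-C4 rises to a double bond.

What does the product bear? The product `N#C[C:4]1=[CH:1][CH2:3][C@H:9](C=O)[CH2:8][CH2:2]1` has a new six-membered carbon ring. C2, C3 and C8 are ring methylene groups. C1 bears a hydrogen and C4 the cyano group, and C9 bears the formyl group and a hydrogen at a stereocentre as drawn.

One level throughout, B3LYP-D3(BJ)/def2-SVP, geometries and harmonic frequencies included; 298.15 K, ideal gases at 1 atm each; in this class two molecules meet at the saddle point; each barrier is taken from the separated molecules. From electronic to Gibbs free energy a barrier adds three changes: zero-point energy, thermal enthalpy, and entropy times minus the temperature. +14.6 kcal/mol: that is the correction of this step, whose barrier is 9.0 kcal/mol in electronic energy and 23.6 kcal/mol in free energy. At the saddle point the two partners travel and tumble as one body; the free motion that is lost shows in the entropy term, +13.5 kcal/mol by itself.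

3,917 of this class's steps give a median correction of +15.0 kcal/mol; their middle four fifths span +14.2 kcal/mol to +15.8 kcal/mol; the step told here lies inside that range. On a further step of the class add 15.0 kcal/mol to the electronic barrier and keep a margin of 0.8 kcal/mol: that held in at least four of five counted steps. This step's own sum, 24.0 kcal/mol, misses the computed 23.6 kcal/mol by 0.4 kcal/mol: inside the margin.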